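The forecaster thought first of the methoxy group on the alkene. The structures are these: `Fc1ccc([N:3]=[N+:5]=[N-:6])cc1.CO[C:4](C)=[CH2:1]>>CO[C@@:4]1(C)[N:6]=[N:5][N:3](c2ccc(F)cc2)[CH2:1]1`.

As drawn, from left to right, this step is a 1,3-dipolar cycloaddition of an azide to an alkene.

Partner A is `[N-:6]=[N+:5]=[N:3]c1ccc(F)cc1`, which bears N3, N5 and N6, and partner B is `[CH2:1]=[C:4](C)OC`, which bears C1 and C4. The azide chain runs N3, N5, N6, and N3 carries the fluorinated ring. C1 is the methylene end of the alkene, and C4 bears the methoxy and methyl groups. Two bonds form, N3-C1 and N6-C4. The product as drawn holds a ring of five atoms: N3, N5, N6, C4 and C1.

Which contact should be the tighter one? The forecaster reasoned that the methoxy group would push density onto C1. C4 should be the carbon able to bear positive charge, with the oxygen lone pair to stabilize it. The azide should be polarized the other way, and its para fluorine should draw a little density away. The filled pi orbital of partner B should then meet the empty orbital of partner A, and that interaction should control the barrier. It reasoned that C1 should bond strongly to N3. N6-C4 should trail, because C4 would keep its cation-like character and, the forecaster mistakenly held, N6 would be the less electrophilic end, when in an azide that terminal nitrogen is the more electrophilic one. The forecaster expected N3-C1 to be short and N6-C4 to be clearly the longer contact.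

What would the barrier be? The forecaster judged partner A only moderately activated and partner B only moderately nucleophilic, so it expected a step that would not be fast.

And the look of the saddle point? The forecaster pictured one bond clearly under way and the other just beginning. It expected a transition state in the middle of the path.

Now the calculation, and the height of the climb. What follows is electronic energy with zero-point energy at PBE0-D3(BJ)/def2-TZVP on geometries from B3LYP-D3(BJ)/def2-SVP in the gas phase, with each barrier counted from the complex of the two partners, wherever nothing else is named. The path has a single stage, and its saddle point has a single imaginary frequency of 380i cm-1. The calculation gives a barrier that comes to 23.9 kcal/mol in electronic energy with zero-point energy above the complex of the two partners at PBE0-D3(BJ)/def2-TZVP//B3LYP-D3(BJ)/def2-SVP in the gas phase. The blind forecast of 19.0 kcal/mol for the barrier in electronic energy with zero-point energy above the complex of the two partners at PBE0-D3(BJ)/def2-TZVP//B3LYP-D3(BJ)/def2-SVP in the gas phase proved 4.9 kcal/mol too low. The step as a whole comes with a reaction energy that comes to -23.9 kcal/mol in electronic energy with zero-point energy between the minima at the two ends of the path at PBE0-D3(BJ)/def2-TZVP//B3LYP-D3(BJ)/def2-SVP in the gas phase.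

What does reshaping each partner cost? The electronic distortion energy of partner A at B3LYP-D3(BJ)/def2-SVP in the gas phase, 23.9 kcal/mol, is larger than that of partner B, 13.0 kcal/mol. Opposite this stands an electronic interaction energy of -16.8 kcal/mol between the two distorted partners at the transition state at B3LYP-D3(BJ)/def2-SVP in the gas phase.

Which pair of orbitals lies closer? The gap from the HOMO of partner B to the LUMO of partner A at B3LYP-D3(BJ)/def2-SVP, 4.8 eV, is smaller than the gap from the HOMO of partner A to the LUMO of partner B at B3LYP-D3(BJ)/def2-SVP, 7.2 eV.

How long are the two contacts? Take the one at the nitrogen that carries the ring: the optimised structure has N3-C1 measuring 2.14 Å at the transition state. The forecast of 2.12 Å for N3-C1 proved 0.02 Å too short, which counts as a hit. The other contact is N6-C4 measuring 2.18 Å. The forecast of 2.42 Å for N6-C4 proved 0.24 Å too long. The finished ring has N3-C1 measuring 1.45 Å at the product end of the path and N6-C4 measuring 1.49 Å.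

How far have the bonds come at the saddle point? The bond orders are of Wiberg's kind, in the IAO basis and the charges are IAO charges, at B3LYP-D3(BJ)/def2-SVP. Here the bond order of N3-C1 at the transition state, 0.34, and that of N6-C4, 0.32, are about the same. The bonds inside the partners stand at a bond order of 1.38 for N3-N5 at the transition state, a bond order of 2.07 for N6-N5 and a bond order of 1.46 for C1-C4. Between the two partners, partner A has taken up 0.13 e of charge at the transition state. The two forming bonds have made 34% of their change in bond order on average at the transition state. The blind forecast that the transition state would be central does not hold: the saddle point is early.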